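`N/[C:9](C[C:1](O)=[O:8])=[CH:3]\O`

In the reactant an amino group sits on C9 and a hydroxyl group on C3, the two ends of one carbon-carbon double bond, while a methylene group links C9 to the carboxylic acid carbon C1, which bears a hydroxyl group and the doubly bonded O8: `N/[C:9](C[C:1](O)=[O:8])=[CH:3]\O>>N[C@:9]12C[C@@:1]1(O)[O:8][C@@H:3]2O`. The steps of one class all share one pattern of changing bonds between the same elements; in this step a carbon-carbon bond forms, a carbon-oxygen bond forms, a carbon-carbon double bond becomes a single bond and a carbon-oxygen double bond becomes a single bond; the members are steps that start from one molecule, taken from a public data set and computed anew. Membership goes by the changing bonds and by which of them share an atom, not by what else the molecule bears; the largest member has 9 non-hydrogen atoms. The reactant is an open chain of four carbons, running from C3 through C9 and the methylene carbon to C1, and C3 also bears one hydrogen. As drawn, this chain holds no ring and two double bonds, one in the enol unit and one in the acid. C1-C9 forms between the two carbons that flank the methylene group, and C3-O8 forms between the chain end and the carbonyl oxygen. C9-C3 drops to a single bond, and C1-O8 drops to a single bond. The product is one bicyclic molecule whose two rings share C1-C9: a three-membered ring of C1, C9 and the methylene carbon, and a four-membered ring of C1, C9, C3 and O8. In it C1 and C3 each bear a hydroxyl group and O8, C9 bears the amino group, and all three carbons are drawn as stereocentres. Barriers from the minimum at the reactant end of the path, in electronic energy, in the gas phase, on geometries optimised at B3LYP-D3(BJ)/def2-SVP. The barrier of this step: 69.3 kcal/mol at B3LYP-D3(BJ)/def2-SVP; 68.2 kcal/mol at ωB97M-V/def2-TZVP; the move, -1.1 kcal/mol. Of its class 118 steps are computed alike: for them that move has a median of -2.7 kcal/mol, and eight of ten lie between -4.7 kcal/mol and -1.2 kcal/mol: this step lies over the upper end of that span. The barrier at ωB97M-V/def2-TZVP of a next step computed alike is estimated by its barrier at B3LYP-D3(BJ)/def2-SVP with the class's median added, give or take 2.0 kcal/mol: eight of ten or more of the counted steps lay inside. If nothing is added, this step's barrier at B3LYP-D3(BJ)/def2-SVP is 1.1 kcal/mol off the one at ωB97M-V/def2-TZVP; with the median added the sum reads 66.6 kcal/mol and misses by 1.6 kcal/mol: within the allowance; here the barrier at B3LYP-D3(BJ)/def2-SVP taken as it is lies nearer than the sum; the allowance is the longer of the span's two sides from the median, so a step beyond the end nearer the median can still lie within the allowance. The 118 steps counted include this step.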